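Q: Which bonds change when `COC(=O)[C@:5]12[C@@](C)(C(F)(F)F)C[C@H:1]([CH:6]=[CH:4]1)[O:7][C:8]2=O>>COC(=O)[C:5]1=[CH:4][CH:6]=[CH:1]C[C@]1(C)C(F)(F)F.O=[C:8]=[O:7]` runs, and what stands at the reacting atoms?

A: Two bonds have to break, C5-C8 and C1-O7. As drawn, from left to right, this step is a retro-Diels-Alder loss of carbon dioxide from the bicyclic adduct of a 2-pyrone and an alkene. The reactant `COC(=O)[C@@:5]12[CH:4]=[CH:6][C@@H:1](C[C@]1(C)C(F)(F)F)[O:7][C:8]2=O` is a bicycle with C5 and C1 as its bridgeheads, and three bridges of two atoms each link them. One bridge is the double bond C4-C6, with C4 on C5 and C6 on C1. The second runs from C5 through the carbonyl carbon C8 to the ring oxygen O7, which is bonded to C1. The third runs from C5 through a carbon bearing a methyl group and a trifluoromethyl group to a methylene group on C1. Beyond these three bridges, C5 carries a methyl ester group and C1 carries one hydrogen. C8 bears a carbonyl oxygen besides O7. C8 and its two oxygens leave as carbon dioxide `O=[C:8]=[O:7]`, and in it O7-C8 rises to a double bond. In the remaining ring, C5-C4 rises to a double bond, C6-C1 rises to a double bond, and C4-C6 drops to a single bond. The other product `COC(=O)[C:5]1=[CH:4][CH:6]=[CH:1]C[C@]1(C)C(F)(F)F` is a six-membered carbon ring holding a diene that runs from C5 to C1.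

Barriers are heights above the reactant at its lowest located minimum; every barrier here is an electronic energy at B3LYP-D3(BJ)/def2-SVP; the geometries are those optimised in the gas phase, and a solvent model enters by single-point energies on them. This step's barrier stands at 29.5 kcal/mol in a conductor-like polarizable continuum model of acetonitrile and at 29.4 kcal/mol in the SMD (solvation model based on density) continuum model of acetonitrile: a change of -0.1 kcal/mol. In the class as counted, 400 steps, the barrier shifts by a median of +0.3 kcal/mol, in eight of ten steps by +0.1 kcal/mol to +0.4 kcal/mol; this step, itself counted, lies below that span. Turning to a further step of this class, add 0.3 kcal/mol to its barrier in the conductor-like model of acetonitrile to estimate the one in the SMD model of acetonitrile, in most cases within 0.2 kcal/mol (so far does the span reach from its median); the margin is on the shift alone, not on how true either model is; the margin of this class is larger than half of its median shift (0.2 kcal/mol against 0.3 kcal/mol): in eight of ten counted steps the barrier shifts the same way, by +0.1 kcal/mol at one end and +0.4 kcal/mol at the other. Taking this step as the case, 29.5 kcal/mol plus 0.3 kcal/mol is 29.8 kcal/mol, and the calculation in the SMD model of acetonitrile has 29.4 kcal/mol, a distance of 0.4 kcal/mol, outside the margin; with nothing added the gap would be 0.1 kcal/mol: on this step the rule does worse than leaving the barrier as it is.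

How often such an estimate holds was counted on some computed cases of the class; for further cases it may hold less often.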